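Here is the step as drawn: `COc1cccc([C@H:3]([F:4])[CH2:5][SiH2:6]C)c1>>COc1cccc([CH:3]=[CH2:5])c1.C[SiH2:6][F:4]`. C3 carries the fluorine F4, one hydrogen and the aryl ring, whose methoxy group stands meta to the side chain. Next to it lies C5, a methylene carbon, and C5 is bonded to the silicon Si6, which bears a methyl group and two hydrogens. So fluorine and silicon are attached to neighbouring carbons.

Which bonds have to change? Si6-F4 forms, while Si6-C5 and C3-F4 break. C5-C3 rises to a double bond. The two fragments then part as separate molecules: one keeps the aryl ring on C3, and the other holds the methyl group, two hydrogens and F4 on Si6.

The step drawn here, read from left to right, is a four-centre beta-elimination of a 2-substituted ethylsilane.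

On which structures do the energies stand? The saddle point and the minima on both sides were optimised at B3LYP-D3(BJ)/def2-SVP in the gas phase, and that is the geometry's own level. Each of the other levels is a single point on those same geometries: B3LYP/6-31G(d), B3LYP-D3(BJ)/6-31G(d), PBE0-D3(BJ)/def2-TZVP and ωB97M-V/def2-TZVP.

That leaves three open questions for this one saddle point. How far does the barrier differ from level to level, and in which direction does each shift go? How high is the barrier at each level? And what reaction energy goes with each? Unless the sentence names something else, read every energy as electronic energy at B3LYP-D3(BJ)/def2-SVP in the gas phase and every barrier as measured from the reactant at its lowest located minimum.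

Take the shifts first, and begin with the two levels that share a basis set. For the first of this pair, set against B3LYP-D3(BJ)/def2-SVP, B3LYP/6-31G(d)//B3LYP-D3(BJ)/def2-SVP lowers the barrier, counted from the reactant at its lowest located minimum, by 3.5 kcal/mol; both barriers are in electronic energy in the gas phase. Its partner comes next, and set against B3LYP-D3(BJ)/def2-SVP, B3LYP-D3(BJ)/6-31G(d)//B3LYP-D3(BJ)/def2-SVP lowers the barrier, counted from the reactant at its lowest located minimum, by 1.5 kcal/mol; both barriers are in electronic energy in the gas phase.

Two levels remain, each with a functional of its own, both on one basis set. For the first of them, set against B3LYP-D3(BJ)/def2-SVP, PBE0-D3(BJ)/def2-TZVP//B3LYP-D3(BJ)/def2-SVP lowers the barrier, counted from the reactant at its lowest located minimum, by 1.5 kcal/mol; both barriers are in electronic energy in the gas phase. For the second, set against B3LYP-D3(BJ)/def2-SVP, ωB97M-V/def2-TZVP//B3LYP-D3(BJ)/def2-SVP lowers the barrier, counted from the reactant at its lowest located minimum, by 1.3 kcal/mol; both barriers are in electronic energy in the gas phase.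

With the shifts told, what are the barriers themselves, in the same order of levels? Keeping the structures of the saddle point and of the minima on both sides as B3LYP-D3(BJ)/def2-SVP gave them, the barrier in electronic energy above the reactant at its lowest located minimum in the gas phase is 32.1 kcal/mol at B3LYP-D3(BJ)/def2-SVP, 28.6 kcal/mol at B3LYP/6-31G(d), 30.6 kcal/mol at B3LYP-D3(BJ)/6-31G(d), 30.6 kcal/mol at PBE0-D3(BJ)/def2-TZVP and 30.8 kcal/mol at ωB97M-V/def2-TZVP.

Now the other end of the step, the two separate products set against the reactant. What reaction energy does each level give, again in the same order?

Here the calculation arrives at a -10.5 kcal/mol reaction energy in electronic energy between the separate, relaxed molecules of the two sides at B3LYP-D3(BJ)/def2-SVP in the gas phase. Then comes a -20.3 kcal/mol reaction energy in electronic energy between the separate, relaxed molecules of the two sides at B3LYP/6-31G(d)//B3LYP-D3(BJ)/def2-SVP in the gas phase. Its partner in the pair gives a -12.2 kcal/mol reaction energy in electronic energy between the separate, relaxed molecules of the two sides at B3LYP-D3(BJ)/6-31G(d)//B3LYP-D3(BJ)/def2-SVP in the gas phase. Next stands a -13.0 kcal/mol reaction energy in electronic energy between the separate, relaxed molecules of the two sides at PBE0-D3(BJ)/def2-TZVP//B3LYP-D3(BJ)/def2-SVP in the gas phase. The series closes with a -15.2 kcal/mol reaction energy in electronic energy between the separate, relaxed molecules of the two sides at ωB97M-V/def2-TZVP//B3LYP-D3(BJ)/def2-SVP in the gas phase.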